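Which groups sit on the atoms that matter? The ring of `CC(C)O[C:4]1=[CH:9][CH2:5][S:1](=O)(=O)[C:3]1(C)C` has five members: S1, C3, C4, C9 and C5. S1 carries two oxygens and is bonded to C3 and to C5. C3 bears two methyl groups, and C5 is a methylene carbon. The neighbour of C3 is C4, which bears an isopropoxy group and stands in a double bond to C9, and C9 carries one hydrogen.

What happens to these atoms in the drawing? The step runs `CC(C)O[C:4]1=[CH:9][CH2:5][S:1](=O)(=O)[C:3]1(C)C>>CC(C)O[C:4]([CH:9]=[CH2:5])=[C:3](C)C.O=[S:1]=O`. Two bonds break, C5-S1 and C3-S1, and S1 leaves with both its oxygens as `O=S=O`. The four ring carbons remain as a chain in `[CH2:5]=[CH:9][C:4](OC(C)C)=[C:3](C)C`, with the isopropoxy group still on C4 and the two methyl groups still on C3. C5-C9 rises to a double bond, C4-C3 rises to a double bond, and C9-C4 drops to a single bond. The step drawn here, read from left to right, is a cheletropic loss of sulfur dioxide from a 3-sulfolene to a diene.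

On which geometries do the energies stand? The saddle point and the minima on both sides were optimised at B3LYP-D3(BJ)/def2-SVP. Every other level here is a single point on those geometries. Two questions are open: how far does the barrier differ from level to level, and how high is it at each? Unless the sentence names something else, read every energy as electronic energy at B3LYP-D3(BJ)/def2-SVP in the gas phase and every barrier as measured from the reactant at its lowest located minimum.

How far does each other level stand from the geometry's own? B3LYP-D3(BJ)/def2-TZVP keeps the functional of the reference and takes another basis set. With B3LYP-D3(BJ)/def2-SVP as the reference, B3LYP-D3(BJ)/def2-TZVP//B3LYP-D3(BJ)/def2-SVP gives a barrier, counted from the reactant at its lowest located minimum, that is 5.5 kcal/mol higher, in electronic energy in the gas phase. PBE0-D3(BJ)/def2-SVP keeps the basis set of the reference and takes another functional. With B3LYP-D3(BJ)/def2-SVP as the reference, PBE0-D3(BJ)/def2-SVP//B3LYP-D3(BJ)/def2-SVP gives a barrier, counted from the reactant at its lowest located minimum, that is 7.5 kcal/mol higher, in electronic energy in the gas phase. ωB97X-D/def2-TZVP has a third functional, with the basis set of B3LYP-D3(BJ)/def2-TZVP. With B3LYP-D3(BJ)/def2-SVP as the reference, ωB97X-D/def2-TZVP//B3LYP-D3(BJ)/def2-SVP gives a barrier, counted from the reactant at its lowest located minimum, that is 15.1 kcal/mol higher, in electronic energy in the gas phase.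

How high, then, is the saddle point at each level? The reference is a barrier of 20.6 kcal/mol in electronic energy above the reactant at its lowest located minimum at B3LYP-D3(BJ)/def2-SVP in the gas phase. Next comes a barrier of 26.1 kcal/mol in electronic energy above the reactant at its lowest located minimum at B3LYP-D3(BJ)/def2-TZVP//B3LYP-D3(BJ)/def2-SVP in the gas phase. Then the calculation has a barrier of 28.1 kcal/mol in electronic energy above the reactant at its lowest located minimum at PBE0-D3(BJ)/def2-SVP//B3LYP-D3(BJ)/def2-SVP in the gas phase. The last of the four is a barrier of 35.7 kcal/mol in electronic energy above the reactant at its lowest located minimum at ωB97X-D/def2-TZVP//B3LYP-D3(BJ)/def2-SVP in the gas phase.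

What lies between the two sides themselves, the ring on one and the chain with sulfur dioxide on the other? The reference here is a 14.4 kcal/mol reaction energy in electronic energy between the separate, relaxed molecules of the two sides at B3LYP-D3(BJ)/def2-SVP in the gas phase. Next comes a 16.9 kcal/mol reaction energy in electronic energy between the separate, relaxed molecules of the two sides at B3LYP-D3(BJ)/def2-TZVP//B3LYP-D3(BJ)/def2-SVP in the gas phase. Then the calculation has a 25.6 kcal/mol reaction energy in electronic energy between the separate, relaxed molecules of the two sides at PBE0-D3(BJ)/def2-SVP//B3LYP-D3(BJ)/def2-SVP in the gas phase. The last of the four is a 20.8 kcal/mol reaction energy in electronic energy between the separate, relaxed molecules of the two sides at ωB97X-D/def2-TZVP//B3LYP-D3(BJ)/def2-SVP in the gas phase.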